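The reactant `C[c:2]1[nH][n:1](C)[c:5](=[O:3])[cH:8]1` is a five-membered ring that holds two adjacent nitrogen atoms. N1 bears a methyl group and is bonded to the carbonyl carbon C5, whose oxygen is O3. The other ring nitrogen bears a hydrogen and is bonded to C2, which carries a methyl group of its own. C8, with one hydrogen, links C2 and C5. In the product `C[C:2]1([CH:8]=[C:5]=[O:3])N[N:1]1C` a three-membered ring of N1, the second nitrogen and C2 has appeared, and C2 bears a chain made of C8, C5 and O3. Two changes can be read off the drawings. N1-C2 forms, and N1-C5 breaks. The reacting atoms N1, C2, C8 and C5 make up a ring of four atoms at the transition state.

From the structures one would expect a steeply uphill step. The forecaster reasoned that the reactant gives up the delocalization of its ring and an amide-like bond at N1. It reasoned further that the product takes on a three-membered ring and a reactive ketene group, and from both it expected a very high barrier. The forecaster inferred that a step so endothermic should have a late transition state. On the sequence, the forecaster argued that N1 could not bind C2 at full strength while C5 still keeps its grip, so that N1-C5 would have to loosen before N1-C2 closes. The forecaster thought that an open species left by simple cleavage would be less stable than a bridged arrangement, so the path should run in one stage through one transition state.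

Two conventions are needed for the walk along the path: energies are given in electronic energy at B3LYP-D3(BJ)/def2-SVP in the gas phase, unless something else is named, and a barrier is counted from the minimum at the reactant end of the path. Likewise, bond orders are Wiberg bond orders in the IAO basis.

The place to look near the reactant end is the pair of bonds at N1: at 2% of the stretch of the path in which the bonds change the electronic energy at B3LYP-D3(BJ)/def2-SVP in the gas phase is 76.1 kcal/mol above the minimum at the reactant end of the path, with N1-C2 at 1.94 Å (bond order 0.07), N1-C5 at 1.50 Å (0.93). The next question is how high the top of the path lies. The calculation gives a 91.7 kcal/mol barrier in electronic energy above the minimum at the reactant end of the path at B3LYP-D3(BJ)/def2-SVP in the gas phase. Single-point energies on the same geometries give an 87.8 kcal/mol barrier in electronic energy above the minimum at the reactant end of the path at ωB97M-V/def2-TZVP//B3LYP-D3(BJ)/def2-SVP in the gas phase. On the height: the blind forecast of 68.0 kcal/mol for the barrier in electronic energy above the minimum at the reactant end of the path at B3LYP-D3(BJ)/def2-SVP in the gas phase was 23.7 kcal/mol too low.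

Where on the path does this top stand? According to the calculation, the transition state comes at 21% of the stretch of the path in which the bonds change. On its character: the blind forecast that the transition state would be late does not hold: judged by how far the bond changes have come, the transition state is central.

Beyond the top, the same two bonds at N1 remain the ones to watch, now toward the product end: at 75% of the stretch of the path in which the bonds change the electronic energy at B3LYP-D3(BJ)/def2-SVP in the gas phase is 75.3 kcal/mol above the minimum at the reactant end of the path, with N1-C2 at 1.44 Å (bond order 0.93), N1-C5 at 2.06 Å (0.24).

Do the two bonds change one after the other? The calculation locates each of them on the path: N1-C2 reaches half of its change at 19% of the stretch of the path in which the bonds change, and N1-C5 reaches half of its change at 35% of that stretch. On the sequence: the blind forecast that N1-C5 would change before N1-C2 along the path has the numbers leaning against it: they put N1-C2 ahead, though not by enough on every measure for a firm call. On the shape of the path: the forecast that the path would run in one stage holds: the path runs in one stage.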